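In `CS(=O)(=O)[N:7]=[N+:4]=[N-:6].CCCC[C:9]#[CH:5]>>CCCC[c:9]1[n:6][n:4][n:7](S(C)(=O)=O)[cH:5]1`, the azide nitrogen N7 carries a sulfonyl group with a methyl group on sulfur, the alkyne carbon C9 carries a butyl chain, and the alkyne carbon C5 carries one hydrogen. N6 is the terminal nitrogen of the azide, and N4 stands between N6 and N7. Two bonds form, N7-C5 and N6-C9.

The step drawn here, read from left to right, is a 1,3-dipolar cycloaddition of an azide to an alkyne.

What should the step cost, and what should it release? The forecaster thought that the step would be slow without a catalyst. It reasoned that the sulfonyl group would pull electron density from the azide and that this should bring the barrier below what an alkyl azide would need. The forecaster expected the step to release energy, since a high-energy dipole and a triple bond would end up as a five-membered ring with new bonds.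

How high is the saddle point? Energies are given in electronic energy at ωB97M-V/def2-TZVP//B3LYP-D3(BJ)/def2-SVP in the gas phase and a barrier is counted from the separated molecules, unless something else is named. The calculation finds a 19.8 kcal/mol barrier in electronic energy above the separated molecules at ωB97M-V/def2-TZVP//B3LYP-D3(BJ)/def2-SVP in the gas phase. The blind forecast of 24.0 kcal/mol for the barrier in electronic energy above the separated molecules at ωB97M-V/def2-TZVP//B3LYP-D3(BJ)/def2-SVP in the gas phase came out 4.2 kcal/mol too high.

What becomes of that number as the kind of energy changes? Zero-point energy brings a 20.5 kcal/mol barrier in electronic energy with zero-point energy above the separated molecules at ωB97M-V/def2-TZVP//B3LYP-D3(BJ)/def2-SVP in the gas phase. Enthalpy comes next, with a 20.2 kcal/mol barrier in enthalpy above the separated molecules at ωB97M-V/def2-TZVP//B3LYP-D3(BJ)/def2-SVP in the gas phase. The free energy of activation is the gap in free energy between the saddle point and the starting state, at a chosen temperature and standard state. The harmonic treatment gives a 32.6 kcal/mol barrier in free energy (harmonic, 1 atm) above the separated molecules at ωB97M-V/def2-TZVP//B3LYP-D3(BJ)/def2-SVP in the gas phase. Its other standard state gives a 30.7 kcal/mol barrier in free energy (harmonic, 1 M) above the separated molecules at ωB97M-V/def2-TZVP//B3LYP-D3(BJ)/def2-SVP in the gas phase. Treating the low modes after Grimme brings a 33.9 kcal/mol barrier in free energy (low modes after Grimme, 1 atm) above the separated molecules at ωB97M-V/def2-TZVP//B3LYP-D3(BJ)/def2-SVP in the gas phase. The counterpart for the other standard state is a 32.0 kcal/mol barrier in free energy (low modes after Grimme, 1 M) above the separated molecules at ωB97M-V/def2-TZVP//B3LYP-D3(BJ)/def2-SVP in the gas phase.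

From where does the climb start? The complex of the two partners offers a second zero. From it the calculation counts a 24.6 kcal/mol barrier in electronic energy above the complex of the two partners at ωB97M-V/def2-TZVP//B3LYP-D3(BJ)/def2-SVP in the gas phase. The last kind of free energy, counted from the same complex, appears as a 25.6 kcal/mol barrier in free energy (low modes after Grimme, 1 M) above the complex of the two partners at ωB97M-V/def2-TZVP//B3LYP-D3(BJ)/def2-SVP in the gas phase.

Where does the step lead? The step has a -60.8 kcal/mol reaction energy in electronic energy between the minima at the two ends of the path at ωB97M-V/def2-TZVP//B3LYP-D3(BJ)/def2-SVP in the gas phase. It also has a -59.6 kcal/mol reaction energy in electronic energy between the minima at the two ends of the path at B3LYP-D3(BJ)/def2-SVP in the gas phase. The two sides have a -66.4 kcal/mol reaction energy in electronic energy between the separate, relaxed molecules of the two sides at ωB97M-V/def2-TZVP//B3LYP-D3(BJ)/def2-SVP in the gas phase. The blind forecast of -60.0 kcal/mol for the reaction energy in electronic energy between the separate, relaxed molecules of the two sides at ωB97M-V/def2-TZVP//B3LYP-D3(BJ)/def2-SVP in the gas phase came out 6.4 kcal/mol too high.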